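Drawn out, the reaction is `c1c(ccc(F)c1-c1cnn(c1)C)-c1cn[n:3]c2n(CC)cnc12.c1c([CH2:6][Br:5])ccc(c1)F>>Fc1ccc([CH2:6][n+:3]2c3c(c(-c4cc(-c5cn(C)nc5)c(F)cc4)cn2)ncn3CC)cc1.[Br-:5]`.

The substrate is built from a five-membered ring fused to a six-membered ring that holds two adjacent nitrogens. N3 is one of these two nitrogens, and it bears no substituent. Its other neighbour is a fusion carbon, and that carbon carries the ring nitrogen with the ethyl group. In the fluorobenzyl bromide, C6 is a methylene carbon that bears Br5 and a benzene ring with fluorine para to it.

What happens here is a halide displacement at carbon by a pyridine-type nitrogen. N3-C6 forms and C6-Br5 breaks. In the products, N3 carries C6 and a formal positive charge, and bromide stands alone.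

How high is the barrier of this step? Which kind of energy does the number belong to, and from where is it counted?

To begin, barriers start from the isolated molecules, in gas-phase electronic energy, where nothing else is named. OrbMol v2 (a neural network potential) supplied both geometries and energies. In the calculation this step has a 23.3 kcal/mol barrier in electronic energy above the isolated molecules. The barrier comes from a single initial conformer.

What becomes of that number in free energy? The treatment of low modes after Grimme gives each vibration an entropy between that of a harmonic oscillator and that of a free rotor, closer to the rotor the softer the vibration, and it leaves zero-point energy and enthalpy harmonic. In free energy (298 K and 1 atm, low modes after Grimme), the barrier counted from the separate molecules is 14.9 kcal/mol higher than in electronic energy. The step then has a 38.2 kcal/mol barrier in free energy above the separate molecules.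

From where is the barrier counted? Two zeros are on offer: the separate molecules, and the two partners held together in one minimum. The electronic barrier is 4.3 kcal/mol higher from the partners' complex than from the separated molecules. The same saddle point carries a 27.6 kcal/mol barrier in electronic energy above the two partners' complex. It also carries a 29.6 kcal/mol barrier in free energy above the complex of both partners. The potential was fitted to ωB97M-V with def2-TZVPD.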